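Exam question: for the step `c1ccc([N-:6][N+:4]#[CH:5])cc1.CC(=O)[N:1]=[C:3]=[S:8]>>CC(=O)/[N:1]=[c:3]1\[n:6](-c2ccccc2)[n:4][cH:5][s:8]1`, state which bonds change, where the transition state lies, and in which sequence the two new bonds arise.

Answer: on the left stands a nitrile imine whose chain runs N6, N4, C5. N6 carries the phenyl group and the formal negative charge, N4 carries the formal positive charge, and C5 is the terminal carbon, with one hydrogen on it. The partner is an isothiocyanate whose chain runs N1, C3, S8. N1 carries the acetyl group, C3 stands between N1 and S8 with a double bond to each, and S8 is the terminal atom of that chain.

As drawn, from left to right, this step is a 1,3-dipolar cycloaddition of a nitrile imine to an isothiocyanate.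

Reading the two sides against each other, C5 has to join S8 and N6 has to join C3, so two bonds form, C5-S8 and N6-C3. Nothing is drawn as breaking. The product as drawn holds a five-membered ring with one sulfur atom, two nitrogen atoms and two carbon atoms. The phenyl group stays on a ring nitrogen, and the acetyl-bearing nitrogen stands outside the ring, joined by a double bond to a ring carbon.

Two conventions come next. Unless something else is named, an energy here is an electronic energy at B3LYP-D3(BJ)/def2-SVP in the gas phase and a barrier is counted from the complex of the two partners. The bond orders are of Wiberg's kind, in the IAO basis.

The path can now be followed from the reactant end, with C5-S8 and N6-C3 as the bonds to watch. Where does the transition state lie? The transition state comes at 33% of the stretch of the path in which the bonds change. At that saddle point the atoms to look at are C5, S8, N6 and C3: at 33% of the stretch of the path in which the bonds change, the electronic energy at B3LYP-D3(BJ)/def2-SVP in the gas phase is 13.9 kcal/mol above the complex of the two partners, with C5-S8 at 2.41 Å (bond order 0.33), N6-C3 at 2.32 Å (0.22). This transition state carries a 13.9 kcal/mol barrier in electronic energy above the complex of the two partners at B3LYP-D3(BJ)/def2-SVP in the gas phase, and beside it stands a 16.7 kcal/mol barrier in electronic energy above the complex of the two partners at ωB97M-V/def2-TZVP//B3LYP-D3(BJ)/def2-SVP in the gas phase.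

How far have the two forming bonds come at the transition state? The two forming bonds have made 24% of their change in bond order at the transition state, on average: by that measure (under 40% early, over 60% late) it is early; where it lies on the way, in per cent of the stretch, is another measure.

Do C5-S8 and N6-C3 change together or one after the other? Along the path C5-S8 changes before N6-C3. In the calculation, C5-S8 is half changed at 47% of the stretch of the path in which the bonds change, and N6-C3 is half changed at 64% of that stretch. Along the path the bonds change in one stage.

Then take C5-S8 and N6-C3 once more: at 76% of the stretch of the path in which the bonds change, the electronic energy at B3LYP-D3(BJ)/def2-SVP in the gas phase is 13.7 kcal/mol below the complex of the two partners, with C5-S8 at 1.95 Å (bond order 0.93), N6-C3 at 1.79 Å (0.73). The point at 76% of that stretch is not the path's end: its energy stands 32.0 kcal/mol above the minimum at the product end of the path. The calculation gives a -45.7 kcal/mol reaction energy in electronic energy between the minima at the two ends of the path at B3LYP-D3(BJ)/def2-SVP in the gas phase.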